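`C/[N:5]=[N+:9](\C)[N-:8]C1CC1.Cl[C:1]#[CH:6]>>C[N:5]1[N:9](C)[N:8](C2CC2)[CH:6]=[C:1]1Cl`

`C/[N:5]=[N+:9](\C)[N-:8]C(=O)C(F)(F)F.Cl[C:1]#[CH:6]>>C[N:5]1[N:9](C)[N:8](C(=O)C(F)(F)F)[CH:6]=[C:1]1Cl`

As drawn, from left to right, either reaction is a 1,3-dipolar cycloaddition of an azimine to an alkyne.

The two structures differ at one place, the group on N8, an atom that gains a bond in the reaction. In the cyclopropyl member this group is a three-membered carbon ring attached through one ring carbon. In the trifluoroacetyl member it is an acyl group, with its carbonyl carbon bonded directly to N8 and its three fluorines on the neighbouring carbon. All other atoms are shared. The azimine in each member is a chain of three nitrogens, N5, N9 and N8. The central N9 has a positive formal charge, the terminal N8 a negative one, and N5 is joined to N9 by a double bond as drawn. N5 and N9 each carry a methyl group. The alkyne in each member is chloroethyne, whose triple bond links C1, bearing the chlorine, to C6, bearing a hydrogen. In both members two bonds form, N5-C1 and N8-C6, and no bond breaks as drawn. C1-C6 drops to a double bond, and N5-N9 drops to a single bond. Each product is a five-membered ring of N5, N9, N8, C6 and C1, with every substituent still on its original atom.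

The level and the medium stay the same throughout: B3LYP-D3(BJ)/def2-SVP, in the gas phase; which barrier is the lower is said only for gaps over 1.0 kcal/mol; one set of geometries, from B3LYP-D3(BJ)/def2-SVP, serves both kinds of energy, and the harmonic frequencies come from there too; the two barriers have the same kind of zero: the separated molecules; a zero-point-corrected energy holds the electronic energy and the zero-point energy of the harmonic vibrations.

The cyclopropyl member's barrier stands at 10.0 kcal/mol and the trifluoroacetyl member's at 6.3 kcal/mol in electronic energy; the trifluoroacetyl member's is the lower by 3.7 kcal/mol.

The cyclopropyl member comes to a barrier of 10.9 kcal/mol in the zero-point-corrected energy, the trifluoroacetyl member to one of 7.0 kcal/mol, a gap of 3.9 kcal/mol with the trifluoroacetyl member as the lower.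

Going from electronic energy to the zero-point-corrected energy, the barrier of the cyclopropyl member moves by +0.9 kcal/mol, that of the trifluoroacetyl member by +0.7 kcal/mol: the gap (the trifluoroacetyl member's barrier less the cyclopropyl member's) goes from -3.7 kcal/mol to -3.9 kcal/mol and so moves by 0.2 kcal/mol.

Over 532 counted pairs, made of 359 reactions of this class, barriers move by 0.9 kcal/mol in the median, gaps by 0.2 kcal/mol, each taken without its sign; in eight of ten pairs the gap moves by 0.3 kcal/mol at most; 355 of the pairs have a gap that is called in electronic energy: in the zero-point-corrected energy the order is kept in 342 of these, turned round in none and too close to call in 13; the count takes in this pair too.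

When a further pair of the class is taken up, the gap in the zero-point-corrected energy is usually found within 0.3 kcal/mol of the gap in electronic energy; a barrier by itself moves by 0.9 kcal/mol in the median, at least twice as far as a gap (0.2 kcal/mol); how true the harmonic treatment is lies outside these numbers.

For this pair the gap's move is 0.2 kcal/mol: within the 0.3 kcal/mol that covers eight cases of ten; the order of the two holds, with the trifluoroacetyl member the lower in electronic energy as in the zero-point-corrected energy.

How often such an estimate holds was counted on some computed cases of the class; for further cases it may hold less often.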